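A benzene ring on one nitrogen, a hydrogen on the terminal carbon and a thiophene ring beside the aldehyde carbon can all be read straight off the structures in `c1ccc([N-:3][N+:1]#[CH:8])cc1.c1csc([CH:9]=[O:6])c1>>c1ccc([N:3]2[N:1]=[CH:8][O:6][C@H:9]2c2cccs2)cc1`. The step drawn here, read from left to right, is a 1,3-dipolar cycloaddition of a nitrile imine to a carbonyl group.

Take the nitrile imine `[CH:8]#[N+:1][N-:3]c1ccccc1` from its substituted end. N3 carries the benzene ring and the formal negative charge. N1, the middle atom, carries the formal positive charge and no substituent. C8, at the other end, is triple-bonded to N1 and bears one hydrogen and nothing else. The other partner, `[O:6]=[CH:9]c1cccs1`, is an aldehyde. C9 is its carbonyl carbon: it bears one hydrogen and is joined directly to the thiophene ring, at the ring carbon next to sulfur. O6 is the carbonyl oxygen, double-bonded to C9 and bearing nothing else.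

The two ends of the nitrile imine pair with the two atoms of the carbonyl group: C8 with O6, and N3 with C9. C8-O6 forms, and N3-C9 forms. C8-N1 drops to a double bond, and O6-C9 drops to a single bond. What is new in `[CH:8]1=[N:1][N:3](c2ccccc2)[C@H:9](c2cccs2)[O:6]1` is a five-membered ring holding N3, N1, C8, O6 and C9, with no formal charges left. C8 keeps its hydrogen and now bears O6. N3 keeps its benzene ring and now bears C9. C9 is a stereocentre, drawn as one configuration, bearing hydrogen, the thiophene ring, O6 and N3.

Gas phase, electronic energies, barriers from the separated molecules; the geometries come from B3LYP-D3(BJ)/def2-SVP. Between M06-2X/def2-TZVP and ωB97M-V/def2-TZVP this step's barrier moves by -1.7 kcal/mol: from 7.7 kcal/mol to 6.0 kcal/mol. Over 35 steps of the class, computed alike, that change has a median of -2.0 kcal/mol; its middle eight tenths run from -3.3 kcal/mol to -1.5 kcal/mol: this step lies inside that span. Add the class's median to a barrier at M06-2X/def2-TZVP: in eight of ten or more of these steps the sum lay within 1.3 kcal/mol of the barrier at ωB97M-V/def2-TZVP; on a next step of the class allow for as much. For this step too the sum came within the allowance: 5.7 kcal/mol, 0.3 kcal/mol from its barrier at ωB97M-V/def2-TZVP; without the median added the miss is 1.7 kcal/mol; this step is itself among the 35 steps counted.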